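The bonds to be made and broken stand in the reaction as drawn, `C[C:8](=O)[OH:2].[H]/[N:4]=[C:5](/C)N>>C[C:8](=O)[NH:4][C@:5](C)(N)[OH:2]`: C8-N4 and O2-C5 are made, and C8-O2 is broken. A carbon-nitrogen bond forms, a carbon-oxygen bond forms, a carbon-oxygen bond breaks and a carbon-nitrogen double bond becomes a single bond: this pattern the step shares with the other members of its class, steps that start from two molecules, all from a public data set, all recomputed alike. In the steps of one class the same bonds change and the same ones share an atom; the members have at most 10 non-hydrogen atoms. The first molecule, `C[C:8](=O)[OH:2]`, is acetic acid: its carboxyl carbon C8 bears a methyl group, a doubly bonded oxygen and the hydroxyl oxygen O2. The second, `[H]/[N:4]=[C:5](/C)N`, is acetamidine: C5 bears a methyl group and an amino group and is doubly bonded to the imino nitrogen N4, which carries one hydrogen. C5-N4 drops to a single bond. At the saddle point C8, N4, C5 and O2 make up a ring of four atoms. The product, `C[C:8](=O)[NH:4][C@:5](C)(N)[OH:2]`, is one open-chain molecule in which C8 and C5 are linked through N4. C8 now bears the methyl group, the doubly bonded oxygen and N4, as an amide carbon. C5 is now a saturated carbon with four single bonds, to its methyl group, its amino group, the hydroxyl oxygen O2 and N4, and it is drawn with a defined configuration. Both barriers are electronic energies in the gas phase, counted from the separated molecules, on geometries from B3LYP-D3(BJ)/def2-SVP. At M06-2X/def2-TZVP this step's barrier is 42.3 kcal/mol, at ωB97M-V/def2-TZVP 39.7 kcal/mol: a move by -2.6 kcal/mol. Its class, 70 steps computed alike, has a median of -2.6 kcal/mol for that change, with eight of ten from -3.7 kcal/mol to -1.7 kcal/mol: this step lies inside that span. For a next step of this class computed alike, add the class's median to its barrier at M06-2X/def2-TZVP and allow 1.1 kcal/mol either way for the barrier at ωB97M-V/def2-TZVP: it held in eight of ten or more of these steps. For this step the sum of 42.3 kcal/mol and the median is 39.7 kcal/mol; the barrier at ωB97M-V/def2-TZVP is 39.7 kcal/mol, 0.0 kcal/mol away, within the allowance; without the median the distance is 2.6 kcal/mol. This step is itself among the 70 steps counted.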